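Read as drawn, `N#CC[N:2]=[N+:5]=[N-:7].C[C:3]#[C:6]c1ccc(Br)cc1>>C[c:3]1[n:2](CC#N)[n:5][n:7][c:6]1-c1ccc(Br)cc1` brings together two partners whose reacting atoms carry different groups. The step drawn here, read from left to right, is a 1,3-dipolar cycloaddition of an azide to an alkyne. In the azide `N#CC[N:2]=[N+:5]=[N-:7]`, the chain of three nitrogens runs N2, N5, N7. N2 bears the cyanomethyl group, whose methylene carbon links it to the cyano group; N5 carries the formal positive charge; N7, the end of the chain, carries the formal negative charge and bears no substituent. In the alkyne `C[C:3]#[C:6]c1ccc(Br)cc1`, C3 and C6 are the two carbons of the triple bond: C3 bears a methyl group and C6 a para-bromophenyl group. Neither alkyne carbon bears hydrogen, and the two ends of the triple bond differ. The labels pair the ends of the two partners: N2, the substituted nitrogen, meets C3, the carbon with the methyl group, and N7, the unsubstituted nitrogen, meets C6, the carbon with the para-bromophenyl group. Two bonds form, N2-C3 and N7-C6. In the product `C[c:3]1[c:6](-c2ccc(Br)cc2)[n:7][n:5][n:2]1CC#N`, these new bonds close a five-membered triazole ring made up of N2, N5, N7, C6 and C3, and the formal charges of the azide are gone. C3-C6, drawn triple in the alkyne, is now a bond of that ring. N2 is now bound to C3, N5 and the methylene carbon, and N7 to N5 and C6. Geometries from B3LYP-D3(BJ)/def2-SVP; on them electronic energies in the gas phase, barriers from the complex of the two partners. -0.8 kcal/mol: by so much this step's barrier moves from B3LYP/def2-SVP, 22.9 kcal/mol, to B3LYP-D3(BJ)/def2-SVP, 22.1 kcal/mol. In its class the 93 steps computed alike have a median move of -1.0 kcal/mol; eight of ten are found in the span from -1.9 kcal/mol to +0.4 kcal/mol: this step lies inside that span. Here the allowance outweighs the class's median move, -1.0 kcal/mol; the class's median added to the barrier at B3LYP/def2-SVP estimates the barrier at B3LYP-D3(BJ)/def2-SVP for a next step computed alike, 1.4 kcal/mol being the allowance: eight of ten or more of the counted steps lay inside. With nothing added this step's barriers at B3LYP/def2-SVP and at B3LYP-D3(BJ)/def2-SVP lie 0.8 kcal/mol apart; the class's median added gives a sum of 21.9 kcal/mol, 0.2 kcal/mol away: within the allowance. This step belongs to the 93 steps counted.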